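`Cc1cccc[n:5]1.COC[CH2:2][Br:1]`

Structures first. N5 is the nitrogen of a six-membered ring, and the ring carbon next to it carries a methyl group. C2 is a methylene carbon. It bears Br1 on one side and a second methylene on the other. That second methylene is joined to the oxygen of a methoxy group.

The step as drawn: `Cc1cccc[n:5]1.COC[CH2:2][Br:1]>>COC[CH2:2][n+:5]1ccccc1C.[Br-:1]`. I read two changes off it. N5-C2 forms. C2-Br1 breaks. N5 ends with a formal positive charge, and Br1 ends as bromide with a formal negative charge. Two neutral partners go in and two ions come out.

As drawn, from left to right, this step is a Menshutkin-type alkylation of an azine at nitrogen by an alkyl halide.

Next, what one would expect from the structures. The forecaster expected the methyl group beside N5 to put the barrier somewhat above that of a ring lacking it. The forecaster thought that bromide would be a good leaving group. The forecaster mistakenly thought that the ether oxygen should help the departure of bromide slightly; an oxygen in that position withdraws electrons inductively and tends to hinder that departure. The forecaster reasoned that the product would be an ion pair and that N5 would be only a moderate nucleophile. The forecaster concluded that the transition state should be central. It reasoned that C2-Br1 would change before N5-C2. The forecaster expected a single concerted stage with no intermediate.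

Now the calculation. The level is B3LYP-D3(BJ)/ma-def2-SVP (with p functions on hydrogen) in a conductor-like polarizable continuum model of acetonitrile and the energies are given in electronic energy, unless something else is named; a barrier is counted from the complex of the two partners; the geometries were optimised in that medium too. By bond order is meant the Wiberg bond order in the IAO basis, by charge the IAO charge.

I fix my eye on N5, C2 and Br1. 4% into the stretch of the path in which the bonds change, the electronic energy at B3LYP-D3(BJ)/ma-def2-SVP (with p functions on hydrogen) in a conductor-like polarizable continuum model of acetonitrile stands at 10.1 kcal/mol above the complex of the two partners; N5-C2 is 2.63 Å long (bond order 0.05), C2-Br1 is 2.10 Å long (0.88).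

Where does the transition state lie? The transition state comes at 41% of the stretch of the path in which the bonds change. The blind forecast that the transition state would be central does not hold: judged by how far the bond changes have come at the transition state, 38% on average (under 40% early, over 60% late), the transition state is early; the per cent of the stretch says where it lies on the way, which is another measure.

I read N5-C2 and C2-Br1 once more. 41% into the stretch of the path in which the bonds change, the electronic energy at B3LYP-D3(BJ)/ma-def2-SVP (with p functions on hydrogen) in a conductor-like polarizable continuum model of acetonitrile stands at 17.0 kcal/mol above the complex of the two partners; N5-C2 is 2.26 Å long (bond order 0.27), C2-Br1 is 2.46 Å long (0.52). The point at 41% of that stretch is not the path's end: its energy stands 39.5 kcal/mol above the minimum at the product end of the path. The step as a whole has a reaction energy in electronic energy between the minima at the two ends of the path at B3LYP-D3(BJ)/ma-def2-SVP (with p functions on hydrogen) in a conductor-like polarizable continuum model of acetonitrile that comes to -22.5 kcal/mol.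

How high is the barrier? The calculation gives a barrier in electronic energy above the complex of the two partners at ωB97M-V/def2-TZVP//B3LYP-D3(BJ)/ma-def2-SVP (with p functions on hydrogen) in a conductor-like polarizable continuum model of acetonitrile that comes to 21.8 kcal/mol. Beside it stands a barrier in electronic energy above the complex of the two partners at B3LYP-D3(BJ)/ma-def2-SVP (with p functions on hydrogen) in a conductor-like polarizable continuum model of acetonitrile that comes to 17.0 kcal/mol. The blind forecast of 22.0 kcal/mol for the barrier in electronic energy above the complex of the two partners at B3LYP-D3(BJ)/ma-def2-SVP (with p functions on hydrogen) in a conductor-like polarizable continuum model of acetonitrile lies 5.0 kcal/mol over the calculated value.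

How many stages does the path have? The blind forecast that the path would run in one stage holds: the path has a single stage.

Now I take the two bonds one at a time. C2-Br1 reaches half of its change at 43% of the stretch of the path in which the bonds change. N5-C2 reaches half of its change at 58% of that stretch. On the sequence, the blind forecast that C2-Br1 would change before N5-C2 along the path has the numbers leaning in its favour: they put C2-Br1 ahead, though not by enough on every measure for a firm call.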